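`C[O:5][C:1][CH2:9]c1ccc(C(F)(F)F)cc1`

H9-C1 has to form and H9-C9 has to break: that is what `C[O:5][C:1][CH2:9]c1ccc(C(F)(F)F)cc1>>C[O:5]/[CH:1]=[CH:9]\c1ccc(C(F)(F)F)cc1` demands of the hydrogen H9. As drawn, from left to right, this step is a 1,2-shift of hydrogen in a singlet carbene.

Trust nothing but the atoms, then, and count them. On the left, C1 has two neighbours, O5 and C9, and carries no hydrogen. C9 carries H9, a second hydrogen and a ring that bears a trifluoromethyl group. O5 links C1 to a methyl group. On the right, C1 has three neighbours, O5, C9 and the former H9, and C9-C1 rises to a double bond. C9 keeps its second hydrogen and its ring. O5 keeps both its neighbours, and the ring keeps the trifluoromethyl group. Count the hydrogens as well: C1 goes from none to one, C9 from two to one. Neither side carries a formal charge, and both hold the same atoms. So H9 is the one atom that changes its place, and it goes from C9 to the carbon next door, C1.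

A drawing fixes the two ends; the way between them has to be computed. For that way, what follows is electronic energy at B3LYP-D3(BJ)/def2-SVP in the gas phase wherever nothing else is named, with each barrier counted from the minimum at the reactant end of the path. Bond orders are Wiberg bond orders in the IAO basis. Along the path the bonds change in one stage.

The atom to watch is H9, bonded in the drawings to C9 on the left and to C1 on the right. How far does H9 stand from each of the two carbons on the climb, and what bond order does it keep to each? 51% into the stretch of the path in which the bonds change, the electronic energy at B3LYP-D3(BJ)/def2-SVP in the gas phase stands at 22.8 kcal/mol above the minimum at the reactant end of the path; H9-C1 is 1.35 Å long (bond order 0.39), H9-C9 is 1.30 Å long (0.51).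

Where, then, does the transition state lie? The transition state comes at 55% of the stretch of the path in which the bonds change.

How high is the barrier that H9 has to pass? The calculation finds a barrier in electronic energy above the minimum at the reactant end of the path at B3LYP-D3(BJ)/def2-SVP in the gas phase that comes to 23.0 kcal/mol. Beside it stands a barrier in electronic energy above the minimum at the reactant end of the path at ωB97M-V/def2-TZVP//B3LYP-D3(BJ)/def2-SVP in the gas phase that comes to 24.8 kcal/mol.

How much of their change in bond order have H9-C1 and H9-C9 made at the transition state, taken as a pair? The two forming and breaking bonds have made 48% of their change in bond order at the transition state, on average: by that measure (under 40% early, over 60% late) it is central; where it lies on the way, in per cent of the stretch, is another measure.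

Now H9-C9 and H9-C1 once more, on the far side of the top: what is left of the one, and what stands of the other? 92% into the stretch of the path in which the bonds change, the electronic energy at B3LYP-D3(BJ)/def2-SVP in the gas phase stands at 1.6 kcal/mol below the minimum at the reactant end of the path; H9-C1 is 1.15 Å long (bond order 0.85), H9-C9 is 1.69 Å long (0.07). The point at 92% of that stretch is not the path's end: its energy stands 49.3 kcal/mol above the minimum at the product end of the path. The step comes with a -50.9 kcal/mol reaction energy in electronic energy between the minima at the two ends of the path at B3LYP-D3(BJ)/def2-SVP in the gas phase.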